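`CC[S:9]([CH2:7][CH3:8])=[N:4]C(=O)C1CCC1`

Sulfur S9 carries two ethyl groups and a double bond to N4, and N4 carries a carbonyl group joined to a cyclobutane ring. C7 is the methylene carbon of one ethyl group, bonded to S9, and C8 is the methyl carbon next to it, with H8 among its hydrogens. The step as drawn is `CC[S:9]([CH2:7][CH3:8])=[N:4]C(=O)C1CCC1>>[CH2:8]=[CH2:7].CC[S:9][NH:4]C(=O)C1CCC1`.

As drawn, from left to right, this step is a syn elimination of a sulfilimine over five centres, the nitrogen taking the beta hydrogen, giving an alkene and a sulfenamide.

H8-N4 forms, H8-C8 and C7-S9 break, and C8-C7 rises to a double bond. That leaves the alkene `C=C` and the sulfenamide `CC[S:9][NH:4]C(=O)C1CCC1`, in which S9 keeps one ethyl group and a single bond to N4.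

The forecaster reasoned that the polarised sulfur-nitrogen bond would leave N4 partly negative and able to reach back for H8. The forecaster argued that the acyl group on N4 should weaken it as an internal base and raise the barrier. The forecaster thought N4 would still be a better internal base than the oxygen of a sulfoxide, so the barrier should stay below that of sulfoxide eliminations. The forecaster judged that the primary hydrogen on C8 would offer nothing to lower the cost further. The forecaster inferred its figure for the barrier from these points.

The forecaster reasoned that C7-S9 would give way only once the removal of H8 had fed electron density into C8, so H8-N4 should change before C7-S9. The forecaster expected a central transition state. The forecaster reasoned that no charged intermediate would be needed, so the path should run in one stage.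

Here the level is B3LYP-D3(BJ)/def2-SVP in the gas phase, energies are told in electronic energy and a barrier is measured from the minimum at the reactant end of the path, save where something else is named. By bond order is meant the Wiberg bond order in the IAO basis, by charge the IAO charge.

Where does the transition state lie?

56% of the stretch of the path in which the bonds change lies before the transition state. Turn to H8-N4, H8-C8 and C7-S9: once 56% of the stretch of the path in which the bonds change lies behind, the electronic energy at B3LYP-D3(BJ)/def2-SVP in the gas phase has come to 23.5 kcal/mol above the minimum at the reactant end of the path; H8-N4 measures 1.41 Å (bond order 0.36), H8-C8 measures 1.29 Å (0.54), C7-S9 measures 2.37 Å (0.48). As for the position of this saddle point, the blind forecast that the transition state would be central holds: at the transition state the three forming and breaking bonds stand, on average, at 45% of their change in bond order; under 40% counts as early and over 60% as late, so it is central; the per cent of the stretch measures something else, the place on the way.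

How high is the barrier?

The calculation gives a barrier of 34.1 kcal/mol in electronic energy above the minimum at the reactant end of the path at ωB97M-V/def2-TZVP//B3LYP-D3(BJ)/def2-SVP in the gas phase. Beside it stands a barrier of 23.5 kcal/mol in electronic energy above the minimum at the reactant end of the path at B3LYP-D3(BJ)/def2-SVP in the gas phase. The blind forecast of 29.0 kcal/mol for the barrier in electronic energy above the minimum at the reactant end of the path at B3LYP-D3(BJ)/def2-SVP in the gas phase was 5.5 kcal/mol too high.

Do the two bonds at H8 change together or one after the other?

Along the path H8-C8 and H8-N4 change together.

Do H8-N4 and C7-S9 keep an order along the path?

The blind forecast that H8-N4 would change before C7-S9 along the path has the numbers leaning against it: the bond orders at the transition state put C7-S9 slightly ahead, though not by enough on every measure for a firm call.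

How many stages does the path have?

The forecast that the path would run in one stage holds: the path runs in one stage.

Now to H8 and C7 again: once 98% of the stretch of the path in which the bonds change lies behind, the electronic energy at B3LYP-D3(BJ)/def2-SVP in the gas phase has come to 1.0 kcal/mol above the minimum at the reactant end of the path; H8-N4 measures 1.03 Å (bond order 0.84), H8-C8 measures 1.99 Å (0.05), C7-S9 measures 2.74 Å (0.09).

From the point at 98% of that stretch the energy has 7.7 kcal/mol yet to fall to the minimum at the product end of the path. The step shows a reaction energy of -6.7 kcal/mol in electronic energy between the minima at the two ends of the path at B3LYP-D3(BJ)/def2-SVP in the gas phase.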